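How close can a forecast made from the structures alone come to the barrier and the transition state of this reaction?

Begin with what the forecaster could see, and what not. The forecaster saw the structures, the bonds that change, the level, the medium and what was asked; it saw no number of the calculation. Here is the drawing, and you can read it as the forecaster did: `COC(=O)[N-:6]/[N+:1](C)=[N:8]/C.N#CC[CH:7]=[CH2:2]>>COC(=O)[N:6]1[N:1](C)[N:8](C)[C@@H:7](CC#N)[CH2:2]1`. As drawn, from left to right, this step is a 1,3-dipolar cycloaddition of an azimine to an alkene. Partner A is `C/[N:8]=[N+:1](\C)[N-:6]C(=O)OC`, which bears N1, N6 and N8, and partner B is `[CH2:2]=[CH:7]CC#N`, which bears C2 and C7.

Take the atoms one at a time. N6 bears a negative formal charge and the ester group. N1 stands in the middle of the chain of three nitrogens, with a positive formal charge and a methyl group. N8 carries the other methyl group and is drawn double-bonded to N1. In the alkene, C7 carries the cyanomethyl group, and C2 is the methylene end. N8-C7 and N6-C2 are the new bonds. N8-N1 drops to a single bond, and C7-C2 drops to a single bond. The product as drawn has a five-membered ring of three nitrogens and two carbons.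

Now follow the reasoning from those structures. The forecaster reasoned that N6 would be the richest end of the dipole despite the pull of the ester group. It reasoned that C2 would have the larger vacant-orbital coefficient. The forecaster concluded that N6-C2 should be the shorter of the two new bonds at the transition state. The forecaster expected N8-C7 to be noticeably longer because of the cyanomethyl group on C7 and a smaller orbital coefficient there.

For the energy, the forecaster thought that azimines would be reactive dipoles with a small frontier-orbital gap. It judged the alkene to be essentially unactivated, and it expected the dipole to give up some stabilisation of its anionic nitrogen on bonding. The forecaster inferred a barrier from these points, counted from the complex of the two partners. The forecaster pictured a ring only partly pyramidalized at the transition state. It concluded that the transition state would sit roughly midway, and it called the structure central.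

Now we can go through the calculation item by item, beginning with the geometry. The path runs in one stage. The optimised saddle point has an N8-C7 distance of 2.20 Å at the transition state. The forecast of 2.35 Å for N8-C7 is 0.15 Å longer than the calculated value and counts as a hit. The other forming bond shows an N6-C2 distance of 2.00 Å. The forecast of 2.15 Å for N6-C2 is 0.15 Å longer than the calculated value and counts as a hit. The two lengths to hold beside these are an N8-C7 distance of 1.46 Å at the product end of the path and an N6-C2 distance of 1.47 Å.

Distances alone leave the question of how much bonding is present, and for that we need a scale. The bond orders are of Wiberg's kind, in the IAO basis, at B3LYP-D3(BJ)/def2-SVP. On that scale the saddle point has N8-C7 with a bond order of 0.38 at the transition state and N6-C2 with a bond order of 0.44. The two bonds drawn double in the partners carry N8-N1 with a bond order of 1.34 and C7-C2 with a bond order of 1.45. Expressed as progress, N8-C7 stands at 38% of its change in bond order, and N6-C2 stands at 45% of its change in bond order. Across the pair, the two forming bonds have made 41% of their change in bond order on average, and the calculation has a synchronicity of 0.91 at the transition state. As for the look of this structure, the blind forecast that the transition state would be central holds: this is a central transition state.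

Next come the frontier orbitals. For the dipole partner the calculation has the HOMO of partner A at -6.5 eV at B3LYP-D3(BJ)/def2-SVP and the LUMO of partner A at -2.0 eV at B3LYP-D3(BJ)/def2-SVP. The alkene partner comes with the HOMO of partner B at -7.7 eV at B3LYP-D3(BJ)/def2-SVP and the LUMO of partner B at -0.2 eV at B3LYP-D3(BJ)/def2-SVP. Pairing them across the two molecules, the gap from the HOMO of partner A to the LUMO of partner B at B3LYP-D3(BJ)/def2-SVP, 6.3 eV, is larger than the gap from the HOMO of partner B to the LUMO of partner A at B3LYP-D3(BJ)/def2-SVP, 5.7 eV.

That leaves the energy. Energies are given in electronic energy at ωB97M-V/def2-TZVP//B3LYP-D3(BJ)/def2-SVP in the gas phase, unless something else is named, and a barrier is counted from the complex of the two partners. The transition state computed for this step is the endo one. Reaching the saddle point means bending both molecules out of their relaxed shapes, and here the electronic distortion energy of partner A at B3LYP-D3(BJ)/def2-SVP in the gas phase, 8.9 kcal/mol, is smaller than that of partner B, 11.2 kcal/mol. Opposite that cost stands an electronic interaction energy of -16.2 kcal/mol between the two distorted partners at the transition state at B3LYP-D3(BJ)/def2-SVP in the gas phase. For the step as a whole, the calculation has a reaction energy in electronic energy between the minima at the two ends of the path at ωB97M-V/def2-TZVP//B3LYP-D3(BJ)/def2-SVP in the gas phase that comes to -27.4 kcal/mol.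

The last item is the height of the barrier itself. With the saddle point and the minima on both sides kept as optimised at B3LYP-D3(BJ)/def2-SVP, the barrier in electronic energy above the complex of the two partners in the gas phase comes to 18.1 kcal/mol at B3LYP-D3(BJ)/def2-SVP, 18.1 kcal/mol at B3LYP-D3(BJ)/6-31G(d), 22.0 kcal/mol at M06-2X/6-311+G(d,p), 22.2 kcal/mol at ωB97X-D/6-311+G(d,p) and 23.4 kcal/mol at ωB97M-V/def2-TZVP. The blind forecast of 15.0 kcal/mol for the barrier in electronic energy above the complex of the two partners at ωB97M-V/def2-TZVP//B3LYP-D3(BJ)/def2-SVP in the gas phase lies 8.4 kcal/mol under the calculated value.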